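`C[N+:9]([CH-:2][C:3](C1OCCO1)=[CH2:8])=[CH2:5]>>C[N:9]1[CH:2]=[C:3](C2OCCO2)[CH2:8][CH2:5]1`

`CC(C)(C)O[C:3](=[CH2:8])[CH-:2][N+:9](C)=[CH2:5]>>CC(C)(C)O[C:3]1=[CH:2][N:9](C)[CH2:5][CH2:8]1`

Taken from left to right as drawn, the one reaction is a 1,5-electrocyclisation of a C-vinyl azomethine ylide and so is the other.

Same core in both reactions: the 1,3-dioxolan-2-yl member and the tert-butoxy member each start from an open chain of five labelled atoms, C5, N9, C2, C3 and C8, with a methyl group on N9. On the left-hand side, N9 carries the formal plus charge and C2 the formal minus charge. N9 is double-bonded to the methylene end C5, and C3 is double-bonded to the methylene end C8. The right-hand side of each reaction is a neutral five-membered ring containing one nitrogen. The new bond is C5-C8, which closes that ring. The double bond N9-C5 drops to a single bond, C3-C8 also drops to a single bond, and C2-C3 rises to a double bond. The formal charges are gone. The one group that is changed sits on C3 on both sides, directly on an atom whose bonds change. In the 1,3-dioxolan-2-yl member, C3 holds the ring carbon between the two oxygens of the dioxolane ring. In the tert-butoxy member, C3 holds an oxygen that carries a tert-butyl group.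

Either member's reaction energy is a difference between the reactant and the product, each at its lowest located minimum: right-hand side less left-hand side; which member has the lower, that is the more negative, reaction energy is said only for differences above 1.0 kcal/mol; neither the kind of energy nor the level changes: each number is an electronic reaction energy at B3LYP-D3(BJ)/def2-SVP; the structures of reactants and products were optimised once, in the gas phase, and both media use them. In the gas phase, -39.5 kcal/mol is computed as the reaction energy of the 1,3-dioxolan-2-yl member, -35.6 kcal/mol as that of the tert-butoxy member; the difference comes to 3.9 kcal/mol, and the lower value belongs to the 1,3-dioxolan-2-yl member. The 1,3-dioxolan-2-yl member has a reaction energy of -38.6 kcal/mol in a conductor-like polarizable continuum model of acetonitrile, the tert-butoxy member one of -33.6 kcal/mol; the difference comes to 5.0 kcal/mol, and the lower value belongs to the 1,3-dioxolan-2-yl member. The tert-butoxy member's reaction energy less the 1,3-dioxolan-2-yl member's equals the energy of an exchange on paper, in which the tert-butoxy member's reaction runs forwards and the 1,3-dioxolan-2-yl member's backwards. As the medium changes, the 1,3-dioxolan-2-yl member's reaction energy shifts by +0.9 kcal/mol, the tert-butoxy member's by +2.0 kcal/mol; the difference between the two changes by 1.1 kcal/mol, from +3.9 kcal/mol to +5.0 kcal/mol. In this class, where 122 pairs of 78 reactions are counted, the median sizes are 1.8 kcal/mol for the shift of a reaction energy and 0.7 kcal/mol for the change of a difference; in eight pairs out of ten the change stays at 1.5 kcal/mol or less; 107 pairs can be ranked in the gas phase, and in the conductor-like model of acetonitrile the ranking is unchanged in 93, reversed in 1 and lost, as too close, in 13; that count includes this pair. On a further pair from this class, the difference in the gas phase is kept as the estimate in the conductor-like model of acetonitrile, with 1.5 kcal/mol either way covering eight cases out of ten; of the 107 ranked pairs the ranking survives in 93; for a single reaction energy the median shift is 1.8 kcal/mol, two times the difference's 0.7 kcal/mol or more; what is measured is the change of medium, not the error of the continuum model. This pair: a change of 1.1 kcal/mol in the difference, within the 1.5 kcal/mol that covers eight pairs in ten; the ranking is the same both times: the 1,3-dioxolan-2-yl member lies lower in the gas phase and in the conductor-like model of acetonitrile.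

How often such an estimate holds was counted on some computed cases of the class; for further cases it may hold less often.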